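`O=[N+]([O-])[C:9]1=[CH:4][C@H:6]2O[C@@H:7]1[CH:1]=[CH:5]2`

C9 bears the nitro group in the reaction `O=[N+]([O-])[C:9]1=[CH:4][C@H:6]2O[C@@H:7]1[CH:1]=[CH:5]2>>O=[N+]([O-])[C:9]#[CH:4].o1[cH:6][cH:5][cH:1][cH:7]1`, and C7, a bridgehead carbon, stands right next to it. The step drawn here, read from left to right, is a retro-Diels-Alder loss of an alkyne from a 7-oxanorbornadiene to a furan. The reactant is a bicycle: six carbon atoms form one ring, and a single oxygen atom bridges that ring, which gives two five-membered rings sharing the oxygen. The two bridgeheads are C6 and C7; each bears one hydrogen and is bonded to the bridging oxygen. C6 is also bonded to C4 and C5, and C7 to C9 and C1. C9-C4 is a double bond, with the nitro group on C9 and one hydrogen on C4. C5-C1 is the second double bond, and each of its carbons bears one hydrogen and no other group. In the nitro group, the nitrogen carries a formal positive charge and one oxygen a formal negative charge, and the molecule as a whole is neutral. No bond forms as drawn. Two bonds break: C6-C4, which joins one bridgehead to the hydrogen-bearing alkene carbon, and C7-C9, which joins the other bridgehead to the nitro-bearing carbon. C9-C4 rises to a triple bond in the alkyne `O=[N+]([O-])[C:9]#[CH:4]`, with the nitro group still on C9 and the hydrogen still on C4. C6-C5 and C1-C7 each rise to a double bond, and C5-C1 drops to a single bond, in the furan `o1[cH:6][cH:5][cH:1][cH:7]1`. The ring of the furan has five members: four carbon atoms and the former bridging oxygen. Barriers from the reactant at its lowest located minimum, in electronic energy, in the gas phase, on geometries optimised at B3LYP-D3(BJ)/def2-SVP. This step's barrier reads 40.6 kcal/mol at B3LYP-D3(BJ)/def2-SVP and 38.8 kcal/mol at B3LYP-D3(BJ)/def2-TZVP, a move by -1.8 kcal/mol. Of its class 153 steps are computed alike: for them that move has a median of -1.6 kcal/mol, and eight of ten lie between -2.4 kcal/mol and -1.2 kcal/mol: this step lies inside that span. Add the class's median to a barrier at B3LYP-D3(BJ)/def2-SVP: in eight of ten or more of these steps the sum lay within 0.8 kcal/mol of the barrier at B3LYP-D3(BJ)/def2-TZVP; on a next step of the class allow for as much. Tried on this step: 39.0 kcal/mol expected, 38.8 kcal/mol found at B3LYP-D3(BJ)/def2-TZVP: off by 0.2 kcal/mol, inside the allowance. This step's barrier is better taken from ωB97M-V/def2-TZVP, which on the same geometries gives 46.9 kcal/mol.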